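What happens to the barrier of this cycloaddition when the fluorine on the aldehyde is replaced by an oxazol-2-yl ring?

Let us begin with the drawing, and with the fluoro member: `CO[C:2]1=[CH:3][CH:9]=[CH:5]C1.FC[CH:8]=[O:7]>>CO[C@:2]12C[C@H:5]([CH:9]=[CH:3]1)[C@@H:8](CF)[O:7]2`. The diene is `CO[C:2]1=[CH:3][CH:9]=[CH:5]C1`, and its methoxy group sits on C2, one of the two ring carbons that will gain a bond. The other, C5, carries only hydrogen and its ring neighbours. The aldehyde is `[O:7]=[CH:8]CF`, with C8 as its carbonyl carbon and O7 as its oxygen. Two bonds form, C5-C8 and C2-O7. In the product C9-C3 rises to a double bond, while C2-C3, C5-C9 and C8-O7 drop to single bonds. The other member uses the same diene with the aldehyde `[O:7]=[CH:8]Cc1ncco1`. Look at where the change stands. Neither C8 nor O7 carries it. The fluorine or the ring sits on the carbon joined to C8, next to a reacting atom.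

From the structures alone, the forecaster expected the barrier to depend on how electrophilic C8 would be. The forecaster reasoned that fluorine would withdraw electron density strongly and directly. It reasoned that the oxazol-2-yl ring would withdraw too, with its effect diluted through the methylene. The forecaster concluded that the fluoro member would have the lower barrier. The forecaster also reasoned that neither group would conjugate with the carbonyl. From that it guessed how wide the gap between the members would be.

Energies are given in electronic energy at ωB97M-V/def2-TZVP//B3LYP-D3(BJ)/def2-SVP in the gas phase and a barrier is counted from the separated molecules, unless something else is named. The members are compared by their exo transition states, and the endo ones are left out. The blind forecast that the fluoro member would have the lower barrier holds: the barrier in electronic energy above the separated molecules at ωB97M-V/def2-TZVP//B3LYP-D3(BJ)/def2-SVP in the gas phase for the fluoro member, 11.5 kcal/mol, is lower than that for the oxazol-2-yl member, 13.0 kcal/mol. On the size of the gap, the blind forecast of 1.5 kcal/mol for the gap by which the fluoro member would lie below the other, both barriers taken in electronic energy above the separated molecules at ωB97M-V/def2-TZVP//B3LYP-D3(BJ)/def2-SVP in the gas phase, came out exactly right, which counts as a hit. Going from the fluoro member to the other one, the barrier in electronic energy above the separated molecules at ωB97M-V/def2-TZVP//B3LYP-D3(BJ)/def2-SVP in the gas phase of the oxazol-2-yl member lies 1.5 kcal/mol above that of the fluoro member.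

Now we can look at the transition states. The changed group stands on the carbon joined to C8. The bond to ask about next is C5-C8, and then C2-O7. For this comparison, bond orders are Wiberg bond orders in the IAO basis, at B3LYP-D3(BJ)/def2-SVP. Taking the members in turn, at the transition state of the fluoro member, C5-C8 is further along than C2-O7, and C5-C8 is further along than C2-O7 at the transition state of the oxazol-2-yl member. Set side by side, the two members are about the same in the C5-C8 distance, the C2-O7 distance, the share of its change in bond order that C5-C8 has made and the share of its change in bond order that C2-O7 has made, all at the transition state. As for the position along the path, the transition state is early in both members.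

Where does the step end? The reaction energy in electronic energy between the separate, relaxed molecules of the two sides at ωB97M-V/def2-TZVP//B3LYP-D3(BJ)/def2-SVP in the gas phase for the fluoro member, -16.8 kcal/mol, and that for the oxazol-2-yl member, -16.4 kcal/mol, are about the same. One more pair of barriers remains to compare. Finally, the barrier in electronic energy above the separated molecules at B3LYP-D3(BJ)/def2-SVP in the gas phase for the fluoro member, 7.4 kcal/mol, and that for the oxazol-2-yl member, 8.0 kcal/mol, are about the same.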